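At the reactant end of the path every bond stands as drawn on the left of the reaction `C[Si](C)(C)C[C:8]#[CH:4].C[BH:7]C>>C[Si](C)(C)C/[CH:8]=[CH:4]/[B:7](C)C`. As drawn, from left to right, this step is a hydroboration of an alkyne by a free monomeric borane, boron and hydrogen adding to one side over four centres. The alkyne carries its triple bond between C4 and C8. C4 is the terminal carbon and bears one hydrogen; C8 bears a methylene group, and that methylene group is joined to a silicon atom with three methyl groups. The borane consists of the boron atom B7 with two methyl groups and the hydrogen H7. On the right of the reaction, B7 is attached to C4 and the former H7 to C8, and the two methyl groups remain on B7. Two bonds form, C4-B7 and C8-H7, and one breaks, B7-H7. The bond C4-C8, a triple bond on the left, is drawn as a double bond on the right. Four atoms take part in these changes: C4, C8, B7 and H7. What the drawing leaves open is how high the path climbs, where its maximum lies and in what order the bonds change.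

Here, by bond order is meant the Wiberg bond order in the IAO basis, by charge the IAO charge. What follows is electronic energy at B3LYP-D3(BJ)/def2-SVP in the gas phase, with each barrier counted from the complex of the two partners, wherever nothing else is named. The bond to look at on the climb is C4-B7, the link between the terminal carbon and boron. At 25% of the stretch of the path in which the bonds change, the electronic energy at B3LYP-D3(BJ)/def2-SVP in the gas phase is 3.9 kcal/mol above the complex of the two partners, with C4-B7 at 1.86 Å (bond order 0.45), C8-H7 at 2.09 Å (0.04), B7-H7 at 1.23 Å (0.87).

Where does the transition state lie? The transition state is reached at 35% of the stretch of the path in which the bonds change. The calculation gives a barrier that comes to 4.9 kcal/mol above the complex of the two partners, in electronic energy at B3LYP-D3(BJ)/def2-SVP in the gas phase. Beside it stands a barrier that comes to 6.1 kcal/mol above the complex of the two partners, in electronic energy at ωB97M-V/def2-TZVP//B3LYP-D3(BJ)/def2-SVP in the gas phase. How far have the bond changes come at the transition state? Judged by how far the bond changes have come at the transition state, 29% on average (under 40% early, over 60% late), the transition state is early; the per cent of the stretch says where it lies on the way, which is another measure. Of the two new bonds, which has come further there, C4-B7 or C8-H7? At the transition state, C8-H7 is less advanced than C4-B7.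

Do these two bonds change together, or one after the other? Along the path C4-B7 changes before C8-H7. At which points of the stretch do they reach the middle of their change? C4-B7 has made half of its change by 34% of the stretch of the path in which the bonds change, and C8-H7 has made half of its change by 50% of that stretch. And the bond that breaks, B7-H7? B7-H7 has made half of its change by 48% of that stretch. Along the path the bonds change in one stage.

The atom to look at next is H7, with its bonds B7-H7 and C8-H7. At 76% of the stretch of the path in which the bonds change, the electronic energy at B3LYP-D3(BJ)/def2-SVP in the gas phase is 19.6 kcal/mol below the complex of the two partners, with C4-B7 at 1.58 Å (bond order 0.95), C8-H7 at 1.13 Å (0.81), B7-H7 at 1.78 Å (0.11). The point at 76% of that stretch is not the path's end: its energy stands 28.6 kcal/mol above the minimum at the product end of the path. The step as a whole has a reaction energy that comes to -48.2 kcal/mol between the minima at the two ends of the path, in electronic energy at B3LYP-D3(BJ)/def2-SVP in the gas phase.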